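`Br[c:5]1[cH:2][cH:3]o[cH:8]1.CO/[CH:4]=[CH:6]/C=O`

I start with the bonds. C3-C4 forms. C8-C6 forms. Those are the two new bonds between `Br[c:5]1[cH:2][cH:3]o[cH:8]1` and `CO/[CH:4]=[CH:6]/C=O`. Inside the five-membered ring, C3-C2 drops to a single bond and C5-C8 drops to a single bond. C2-C5 rises to a double bond. In the other molecule, C4-C6 drops to a single bond. The reacting atoms close a ring of six atoms at the saddle point, in the exo arrangement, with the aldehyde group s-cis to the C4-C6 double bond. The product is `CO[C@@H:4]1[C@@H:6](C=O)[C@H:8]2O[C@@H:3]1[CH:2]=[C:5]2Br`. Bromine stays on C5. The methoxy group stays on C4, the aldehyde group on C6.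

Now my questions. How high is the saddle point above the two molecules? Which number do I mean when I say barrier? How does it move with the kind of energy, with the level, with the medium?

I fix a convention: what follows is electronic energy at ωB97M-V/def2-TZVP on geometries from B3LYP-D3(BJ)/def2-SVP in the gas phase wherever nothing else is named, with each barrier counted from the separated molecules. With that fixed, the calculation gives a barrier in electronic energy above the separated molecules at ωB97M-V/def2-TZVP//B3LYP-D3(BJ)/def2-SVP in the gas phase that comes to 26.7 kcal/mol.

I go on through the kinds of energy. With the vibrational ground state included I get a barrier in electronic energy with zero-point energy above the separated molecules at ωB97M-V/def2-TZVP//B3LYP-D3(BJ)/def2-SVP in the gas phase that comes to 27.7 kcal/mol. The enthalpy of activation is the enthalpy of the saddle point minus that of the starting molecules, thermal terms included. Here it appears as a barrier in enthalpy above the separated molecules at ωB97M-V/def2-TZVP//B3LYP-D3(BJ)/def2-SVP in the gas phase that comes to 27.0 kcal/mol. Next the free energy, which the computation places as a barrier in free energy (harmonic, 1 atm) above the separated molecules at ωB97M-V/def2-TZVP//B3LYP-D3(BJ)/def2-SVP in the gas phase that comes to 41.1 kcal/mol. For the size of that move, going from electronic energy to free energy (harmonic, 1 atm) at B3LYP-D3(BJ)/def2-SVP in the gas phase raises the barrier, counted from the separated molecules, by 14.5 kcal/mol. I treat the low modes differently and find a barrier in free energy (low modes after Grimme, 1 atm) above the separated molecules at ωB97M-V/def2-TZVP//B3LYP-D3(BJ)/def2-SVP in the gas phase that comes to 41.7 kcal/mol. I change the standard state and arrive at a barrier in free energy (harmonic, 1 M) above the separated molecules at ωB97M-V/def2-TZVP//B3LYP-D3(BJ)/def2-SVP in the gas phase that comes to 39.2 kcal/mol. Both changes at once leave a barrier in free energy (low modes after Grimme, 1 M) above the separated molecules at ωB97M-V/def2-TZVP//B3LYP-D3(BJ)/def2-SVP in the gas phase that comes to 39.8 kcal/mol.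

Now the level. I keep the structures as they are: on the geometries optimised at B3LYP-D3(BJ)/def2-SVP, the saddle point's and those of the minima on both sides, the barrier in electronic energy above the separated molecules in the gas phase comes to 23.5 kcal/mol at B3LYP-D3(BJ)/def2-SVP, 24.9 kcal/mol at ωB97X-D/def2-SVP, 29.2 kcal/mol at ωB97X-D/def2-TZVP and 26.7 kcal/mol at ωB97M-V/def2-TZVP. As shifts, set against B3LYP-D3(BJ)/def2-SVP, ωB97X-D/def2-SVP//B3LYP-D3(BJ)/def2-SVP raises the barrier, counted from the separated molecules, by 1.5 kcal/mol, both in electronic energy in the gas phase. With the other basis, set against B3LYP-D3(BJ)/def2-SVP, ωB97X-D/def2-TZVP//B3LYP-D3(BJ)/def2-SVP raises the barrier, counted from the separated molecules, by 5.7 kcal/mol, both in electronic energy in the gas phase.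

The medium is what remains. For toluene, going from the gas phase to a conductor-like polarizable continuum model of toluene at B3LYP-D3(BJ)/def2-SVP, in electronic energy, moves the barrier, counted from the separated molecules, by 0.5 kcal/mol, which counts as about the same. With the other model, going from the gas phase to the SMD (solvation model based on density) continuum model of toluene at B3LYP-D3(BJ)/def2-SVP, in electronic energy, moves the barrier, counted from the separated molecules, by 0.5 kcal/mol, which counts as about the same. For acetonitrile, going from the gas phase to a conductor-like polarizable continuum model of acetonitrile at B3LYP-D3(BJ)/def2-SVP, in electronic energy, moves the barrier, counted from the separated molecules, by 0.8 kcal/mol, which counts as about the same. Finally, going from the gas phase to the SMD (solvation model based on density) continuum model of acetonitrile at B3LYP-D3(BJ)/def2-SVP, in electronic energy, moves the barrier, counted from the separated molecules, by 0.4 kcal/mol, which counts as about the same.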